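`COC(=O)[C@@:1]12[C@@](C)(Cl)C[C@@H:5]([CH:2]=[CH:7]1)[O:4][C:3]2=O`

The bonds to look at are C1-C3 and C5-O4, and the reaction that holds them is `COC(=O)[C@@:1]12[C@@](C)(Cl)C[C@@H:5]([CH:2]=[CH:7]1)[O:4][C:3]2=O>>COC(=O)[C:1]1=[CH:7][CH:2]=[CH:5]C[C@]1(C)Cl.O=[C:3]=[O:4]`. As drawn, from left to right, this step is a retro-Diels-Alder loss of carbon dioxide from the bicyclic adduct of a 2-pyrone and an alkene.

What is the reactant built from? It is a bicycle with C1 and C5 as its two bridgeheads, and three bridges of two atoms each join them. One bridge is C7 and C2, linked by a double bond, with C7 on C1 and C2 on C5. A second is the ring ester, with C3 on C1 and O4 on C5. The third holds two unlabelled carbons: a methylene on C5, and on C1 a carbon that bears a chlorine atom and a methyl group.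

What sits at the ends of the bonds in question? C1 bears a methyl ester group and no hydrogen. C5 bears one hydrogen. C3 is a carbonyl carbon, with its doubly bonded oxygen beside O4.

Which bonds are lost, and which are made? C1-C3 breaks and C5-O4 breaks. No two atoms that stand apart in the reactant become bonded.

What do the products look like? C3 leaves with both its oxygens as carbon dioxide, in which O4-C3 rises to a double bond. In the other product, a ring of six carbons, C1-C7 rises to a double bond, C7-C2 drops to a single bond and C2-C5 rises to a double bond. The methyl ester group stands on C1, one end of this diene.

A solvent model enters by single points alone, on the geometries optimised in the gas phase; each barrier stands above the reactant at its lowest located minimum; every barrier here is an electronic energy at B3LYP-D3(BJ)/def2-SVP. This step's barrier is 25.9 kcal/mol in a conductor-like polarizable continuum model of acetonitrile and 26.1 kcal/mol in the SMD (solvation model based on density) continuum model of acetonitrile: a change of +0.2 kcal/mol. Across the 400 steps counted in this class, the same change of model shifts the barrier by +0.3 kcal/mol in the median, and by +0.1 kcal/mol to +0.4 kcal/mol in eight of ten; this step, itself counted, lies within that span. For a further step that belongs to this class, the barrier in the SMD model of acetonitrile is estimated as the one in the conductor-like model of acetonitrile plus 0.3 kcal/mol, in most cases within 0.2 kcal/mol (so far does the span reach from its median); what the margin covers is the shift's spread among the counted steps, not a model's error; more than half of the median shift is margin here (0.2 kcal/mol of 0.3 kcal/mol): the direction carries to a further step, the size much less so. For the step at hand, 25.9 kcal/mol plus 0.3 kcal/mol gives 26.2 kcal/mol; the barrier computed in the SMD model of acetonitrile is 26.1 kcal/mol; the two lie 0.1 kcal/mol apart, inside the margin; with nothing added the gap would be 0.2 kcal/mol.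

How often such an estimate holds was counted on some computed cases of the class; for further cases it may hold less often.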